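Problem. A six-membered ring with two oxygen atoms falls apart into three small molecules: `[O:4]1[CH2:8][CH2:3][O:7][CH2:5][CH2:1]1>>[CH2:8]=[CH2:3].[O:7]=[CH2:5].[O:4]=[CH2:1]`. How high is the barrier, and what kind of transition state does the step have, early, central or late? Energies are given in enthalpy at B97-D3/def2-mSVP in the gas phase, unless something else is named, and a barrier is counted from the reactant as the data set optimised it. The energies at B97-D3/def2-mSVP are those of the data set of Grambow, Pattanaik and Green; the set checked that the motion of the imaginary mode fits the bonds that change and reports no path followed down from the saddle point; bond orders, charges and any energy named at B3LYP-D3(BJ)/def2-SVP are ours, on the data set's geometries.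

Solution. Read the ring off the drawing. O4 is bonded to C8 and C1, O7 is bonded to C3 and C5, and the carbon atoms are joined in pairs, C8 to C3 and C5 to C1. On the product side there is one molecule of ethene and there are two of formaldehyde. To get these out of the ring, three ring bonds must go: C1-C5 breaks, C3-O7 breaks and C8-O4 breaks. The three bonds between them stay and each rises to a double bond: C5-O7, C3-C8 and O4-C1. Broken and kept bonds alternate round the ring, so all six ring atoms take part.

What do the three breaking bonds look like at the saddle point? In the ring the calculation gives C1-C5 measuring 1.53 Å in the reactant as the data set optimised it, C3-O7 measuring 1.43 Å and C8-O4 measuring 1.43 Å. The saddle point shows lengths of 1.94 Å for C1-C5 and 2.01 Å for C3-O7 and 2.06 Å for C8-O4 at the transition state.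

How far has each bond changed? A word on terms: by bond order is meant the Wiberg bond order in the IAO basis, by charge the IAO charge, at B3LYP-D3(BJ)/def2-SVP on the data set's geometries. On the share of each: C1-C5 has made 52% of its change in bond order at the transition state, C3-O7 has made 61% of its change in bond order, and C8-O4 has made 63% of its change in bond order. For the two carbon-oxygen bonds the calculation finds that C8-O4 and C3-O7 are about equally far along at the transition state. Do the six changes keep pace with each other? The calculation gives a synchronicity of 0.95 at the transition state. And the bonds that stay in place? They show a C5-O7 bond order of 1.45 at the transition state, a C3-C8 bond order of 1.46 and an O4-C1 bond order of 1.46.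

Where does the saddle point stand between the two sides? By the calculation, the three breaking bonds have made 59% of their change in bond order on average, and this is a central transition state.

What does it cost to break three single bonds of the ring in this step? The calculation gives a barrier of 72.1 kcal/mol in enthalpy at B97-D3/def2-mSVP in the gas phase (above the reactant as the data set optimised it). What is the balance between the two sides? It comes out as a reaction energy of 25.7 kcal/mol in enthalpy at B97-D3/def2-mSVP in the gas phase (between the two sides as the data set optimised them). For the way back, the three small molecules closing to the ring, the calculation gives a reverse barrier of 46.4 kcal/mol in enthalpy at B97-D3/def2-mSVP in the gas phase (above the products as the data set optimised them together, as one complex).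

In short: a barrier of 72.1 kcal/mol in enthalpy at B97-D3/def2-mSVP in the gas phase (above the reactant as the data set optimised it); a central transition state.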